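What can be read off the two reactants as drawn? The hydrogen member is `CCN(C)CO`, with labels `C[N:3]([CH2:1][OH:5])[CH2:4]C`; the amino member is `CCN(C)CON`, with labels `C[N:3]([CH2:1][O:5]N)[CH2:4]C`. In each, N3 bears a methyl group, the ethyl group through C4 and the methylene carbon C1, and C1 bears O5. The one thing that varies is the group on O5: a hydrogen atom in one member, an amino group in the other.

Where does that group sit relative to the reacting atoms? O5 is itself a reacting atom. C4-O5 forms, C4-N3 breaks and C1-O5 breaks, and the products are `[CH2:1]=[N:3]C` in both members, beside `C[CH2:4][OH:5]` or `C[CH2:4][O:5]N`. The reacting atoms N3, C1, O5 and C4 form a ring of four atoms at the transition state.

What would one expect from the structures alone? The forecaster reasoned that the oxygen takes up negative charge as it leaves C1 and attacks C4 as a nucleophile. It reasoned that an amino nitrogen would draw charge from the oxygen and make it a better leaving group. The forecaster thought that the neighbouring lone pair would also make the oxygen a more willing nucleophile toward C4. Against this it expected some cost from the added size of the amino group next to the ring. The forecaster concluded that the electronic effects would prevail, so that the amino member would have the lower barrier, with both barriers expected to lie close to each other.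

A word on conventions comes next: unless something else is named, an energy here is an electronic energy at B3LYP-D3/TZVP in the gas phase, and a barrier is counted from the reactant as the data set optimised it on its own. The energies are the RGD1 data set's own, at B3LYP-D3/TZVP; the set assigned each saddle point to its reaction with a trained classifier and reports no path followed from any of them at a DFT level; bond orders and charges are ours, at B3LYP-D3(BJ)/def2-SVP on the data set's geometries.

Concerning which member it is, the blind forecast that the amino member would have the lower barrier holds: the barrier in electronic energy at B3LYP-D3/TZVP in the gas phase (above the reactant as the data set optimised it on its own) for the hydrogen member, 87.4 kcal/mol, is higher than that for the amino member, 82.4 kcal/mol. In the calculation, the barrier in electronic energy at B3LYP-D3/TZVP in the gas phase (above the reactant as the data set optimised it on its own) of the amino member lies 5.0 kcal/mol below that of the hydrogen member. As for the size of the gap, the blind forecast of 2.0 kcal/mol for the gap by which the amino member would lie below the other, both barriers taken in electronic energy at B3LYP-D3/TZVP in the gas phase (above the reactant as the data set optimised it on its own), came out 3.0 kcal/mol too small.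

What do the two saddle points show at the bonds to O5? For the bond to C1, C1-O5 at the transition state of the amino member, 1.73 Å, is longer than that bond at the transition state of the hydrogen member, 1.59 Å. For the bond to C4, C4-O5 at the transition state of the amino member, 2.11 Å, is longer than that bond at the transition state of the hydrogen member, 2.04 Å.

How far have the bonds changed? Here the bond orders are of Wiberg's kind, in the IAO basis, at B3LYP-D3(BJ)/def2-SVP on the data set's geometries. In the first member, at the transition state of the hydrogen member, C4-N3 is further along than C4-O5, and at the transition state of the hydrogen member, C4-N3 is further along than C1-O5. In the second, C4-N3 is further along than C4-O5 at the transition state of the amino member. Over the three bonds, on average the three forming and breaking bonds stand at 43% of their change in bond order at the transition state of the hydrogen member, and on average the three forming and breaking bonds stand at 48% of their change in bond order at the transition state of the amino member. On position, the transition state is central in both members. On how evenly the bonds change, the synchronicity at the transition state of the amino member, 0.85, is larger than that at the transition state of the hydrogen member, 0.78.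

How do the two sides of each step compare in energy? The computed answer is that the reaction energy in electronic energy at B3LYP-D3/TZVP in the gas phase (between the molecules of the two sides, each as the data set optimised it on its own) for the amino member, 19.0 kcal/mol, is higher than that for the hydrogen member, 15.3 kcal/mol.

One bond remains, the one from the ethyl carbon to N3: C4-N3 at the transition state of the hydrogen member, 2.42 Å, is longer than that bond at the transition state of the amino member, 2.32 Å. Does that distance go along with the barrier here?

In this pair the lower barrier in electronic energy at B3LYP-D3/TZVP in the gas phase goes with the shorter C4-N3 distance at the transition state.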